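`C=[C:6](C/[C:8](C)=[N:1]\O)[CH:5]=O`

Question: what barrier does the calculation give for the step from this open-chain oxime to a product with a three-membered ring, and where does that barrier stand among steps of its kind? C5 is the carbon of an aldehyde group attached to C6, and C6 also bears a terminal methylene group through a double bond. C8 is the oxime carbon: it bears a methyl group and a double bond to N1, and N1 bears a hydroxyl group. One methylene group joins C6 to C8. As drawn, the step is `C=[C:6](C/[C:8](C)=[N:1]\O)[CH:5]=O>>C=[C:6]1C[C:8]1(C)[N:1](O)[CH:5]=O`. A carbon-carbon bond forms, a carbon-nitrogen bond forms, a carbon-carbon bond breaks and a carbon-nitrogen double bond becomes a single bond: this pattern the step shares with the other members of its class, steps that start from one molecule, all from a public data set, all recomputed alike. The class takes in which changing bonds share an atom and leaves out all else in a structure; in size the members go up to 10 non-hydrogen atoms. The reactant is a single open-chain molecule that holds both an oxime and an unsaturated aldehyde. C8-C6 forms and C6-C5 breaks, while C5-N1 forms and C8-N1 drops to a single bond. At the saddle point, C5, C6, C8 and N1 form a ring of four atoms. The product `C=[C:6]1C[C:8]1(C)[N:1](O)[CH:5]=O` is a methylenecyclopropane, and its new three-membered ring holds C6, C8 and the carbon of the methylene bridge. C8 now bears N1 as well as its methyl group, and N1 now bears the formyl group of C5 beside its hydroxyl group. Geometries from B3LYP-D3(BJ)/def2-SVP; on them electronic energies in the gas phase, barriers from the minimum at the reactant end of the path. -0.5 kcal/mol: by so much this step's barrier moves from B3LYP/def2-SVP, 82.0 kcal/mol, to B3LYP-D3(BJ)/def2-SVP, 81.5 kcal/mol. Its class, 101 steps computed alike, has a median of -0.6 kcal/mol for that change, with eight of ten from -1.7 kcal/mol to 0.0 kcal/mol: this step lies inside that span. The class's median move, -0.6 kcal/mol, is smaller than the allowance, so it is the allowance that counts; for a next step computed alike expect the barrier at B3LYP-D3(BJ)/def2-SVP within 1.1 kcal/mol of its barrier at B3LYP/def2-SVP plus the class's median: eight of ten or more of the counted steps lay inside. If nothing is added, this step's barrier at B3LYP/def2-SVP is 0.5 kcal/mol off the one at B3LYP-D3(BJ)/def2-SVP; the sum with the median, 81.4 kcal/mol, is 0.1 kcal/mol off, within the allowance. This step is itself among the 101 steps counted.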